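The bonds to be made in `CC(C)[C:9]#[N+:1][O-:8].CO[C:5]#[CH:3]>>CO[c:5]1[c:9](C(C)C)[n:1][o:8][cH:3]1` are C9-C5, which forms between the carbon that bears the isopropyl group and the alkyne carbon that bears the methoxy group, and O8-C3, which forms between the negatively charged oxygen and the alkyne carbon that bears hydrogen. No bond is drawn as breaking outright; the triple bonds C9-N1 and C5-C3 each drop to a double bond. One of the two molecules is a short chain of three heavy atoms with a branched alkyl group at its carbon end: C9 carries the isopropyl group and is triply bonded to N1, and N1 has a formal positive charge and is singly bonded to O8, which has a formal negative charge. The other molecule is an alkyne and a methyl ether at once: the oxygen of the methoxy group stands directly on C5, and C3 carries one hydrogen and nothing else besides C5. New in the product is a neutral ring of five atoms made of C9, N1, O8, C3 and C5, in which C3 keeps its hydrogen and now has oxygen as a neighbour.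

We have computed 47 reactions of this reaction's class ourselves and counted them into a card (the numbers of one class's reactions, counted together); as drawn, each of them is a 1,3-dipolar cycloaddition of a nitrile oxide to an alkyne; all of them pair a nitrile oxide with a terminal alkyne; the card takes, of each reaction, the path that bonds the substituted carbon of the alkyne to the carbon end of the dipole. At ωB97M-V/def2-TZVP//B3LYP-D3(BJ)/def2-SVP in the gas phase, all energies are electronic; a barrier counts from the separated molecules. The card's barriers: median 14.2 kcal/mol; eight in ten from 10.7 kcal/mol to 16.7 kcal/mol. As an estimate for a member left out, the median of the others has a mean absolute error of 1.9 kcal/mol; for 66% of the members it lies within two kcal/mol. For this reaction the estimate, the median of the other members, is 14.2 kcal/mol. Calculated, this reaction's barrier is 14.6 kcal/mol. This reaction's barrier falls inside the span of eight of ten of the card's barriers. The estimate came out 0.4 kcal/mol too low, a miss smaller than the card's mean error of 1.9 kcal/mol. At the saddle point, for C9-C5 the card's middle eight tenths run from 2.20 Å to 2.29 Å, the card's estimate is 2.25 Å, the calculated length 2.18 Å; for O8-C3 the card's middle eight tenths run from 2.26 Å to 2.39 Å, the card's estimate is 2.32 Å, the calculated length 2.40 Å.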